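Notes on `[CH:3]#[N+:6][CH2-:5].C[C:9](C)=[CH2:2]>>C[C:9]1(C)[CH2:5][N:6]=[CH:3][CH2:2]1`, starting with what sits at the reacting atoms. On the alkene, C9 carries two methyl groups and the other end of the double bond, C2, carries two hydrogens. On the ylide, the groups are hydrogens alone: one on C3 and two on C5. As drawn, from left to right, this step is a 1,3-dipolar cycloaddition of a nitrile ylide to an alkene.

The ylide `[CH:3]#[N+:6][CH2-:5]` is a chain of three heavy atoms, C3, N6 and C5, with N6 in the middle. As drawn, C3 is triple-bonded to N6, and N6 bears a formal positive charge and has no hydrogen. C5 is a methylene end with a formal negative charge, singly bonded to N6. The alkene `[CH2:2]=[C:9](C)C` has two different ends: C2 is a methylene end, and C9 is the carbon with the two methyl groups.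

The labels pair the ends of the two molecules. C3 bonds to C2, and C5 bonds to C9: the ylide's one-hydrogen carbon goes to the alkene's methylene end, and the ylide's methylene end goes to the carbon with the methyl groups. C3-C2 forms. C5-C9 forms. C2-C9 drops to a single bond. N6-C5 is drawn single on both sides. The carbon-nitrogen triple bond of the ylide is drawn as a double bond on the right, and neither formal charge remains there.

New in `C[C:9]1(C)[CH2:2][CH:3]=[N:6][CH2:5]1` is a five-membered ring of four carbons and one nitrogen. C9 now bears its two methyl groups, C2 and C5; C2 and C5 are ring methylene groups; C3 bears one hydrogen and is double-bonded to N6.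

Both barriers count from the separated molecules, at B3LYP-D3(BJ)/def2-SVP in the gas phase, with geometries and harmonic frequencies of that level; in this class two molecules meet at the saddle point. Vibrations keep half a quantum each even at absolute zero: the zero-point energy; its change on the way to the saddle point goes into the barrier. The barrier goes from 8.6 kcal/mol in electronic energy to 10.0 kcal/mol with zero-point energy: by +1.4 kcal/mol. In the 104 reactions counted for this class the median correction is +1.4 kcal/mol, four in five from +1.0 kcal/mol to +1.6 kcal/mol. Among these reactions a correction of +1.4 kcal/mol brought the electronic barrier to the one with zero-point energy, within a margin of 0.4 kcal/mol, in at least four cases in five. 8.6 kcal/mol plus 1.4 kcal/mol makes 10.0 kcal/mol; computed: 10.0 kcal/mol; the gap, 0.0 kcal/mol, lies inside the margin.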